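`C[C:4](=O)[NH:2]/[C:5](C)=[CH:6]\O`

Two bonds define this step: C4-C6 forms and N2-C4 breaks. In the reactant `C[C:4](=O)[NH:2]/[C:5](C)=[CH:6]\O` the acetyl carbon C4 is bound to the nitrogen N2, which in turn sits on C5, one end of the double bond to C6; C6 carries the hydroxyl group. In the product `[H]/[N:2]=[C:5](\C)[C@@H:6](O)[C:4](C)=O` the acetyl group stands on C6, which is now a stereocentre bearing hydroxyl and acetyl groups side by side. Along the way N2-C5 rises to a double bond, and C5-C6 drops to a single bond. The hydrogen on N2 stays where it is, so the amide nitrogen of the reactant ends as the nitrogen of an imine. The whole event is the passage of an acetyl group from N2 to C6 across the intervening atom C5.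

At the saddle point the reacting atoms N2, C4, C5 and C6 form a ring of four atoms. The saddle point and the minima on both sides of it were optimised at B3LYP-D3(BJ)/def2-SVP in the gas phase, and every other level discussed below is a single point on those structures. Two questions are then open. How high is the barrier for such a shift of an acetyl group? And how far does the answer depend on the level at which the energy is evaluated?

A convention is needed for the energies: what follows is electronic energy at B3LYP-D3(BJ)/def2-SVP in the gas phase wherever nothing else is named, with each barrier counted from the minimum at the reactant end of the path. For the geometry's own level the calculation finds a 56.4 kcal/mol barrier in electronic energy above the minimum at the reactant end of the path at B3LYP-D3(BJ)/def2-SVP in the gas phase. The product end of the path is characterised by a reaction energy in electronic energy between the minima at the two ends of the path at B3LYP-D3(BJ)/def2-SVP in the gas phase that comes to 10.0 kcal/mol.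

The nearest relative of this level is the same one with its dispersion term removed. Here the result is a 56.0 kcal/mol barrier in electronic energy above the minimum at the reactant end of the path at B3LYP/def2-SVP//B3LYP-D3(BJ)/def2-SVP in the gas phase, accompanied by a reaction energy in electronic energy between the minima at the two ends of the path at B3LYP/def2-SVP//B3LYP-D3(BJ)/def2-SVP in the gas phase that comes to 10.1 kcal/mol. As for the contribution of that term, at B3LYP-D3(BJ)/def2-SVP, in electronic energy, the D3(BJ) dispersion term moves the barrier, counted from the minimum at the reactant end of the path, by 0.5 kcal/mol, which counts as about the same.

Next come the two single-point levels with the other basis set. One of them yields a 57.8 kcal/mol barrier in electronic energy above the minimum at the reactant end of the path at M06-2X/def2-TZVP//B3LYP-D3(BJ)/def2-SVP in the gas phase, and a reaction energy in electronic energy between the minima at the two ends of the path at M06-2X/def2-TZVP//B3LYP-D3(BJ)/def2-SVP in the gas phase that comes to 8.0 kcal/mol. Set against the starting level, going from B3LYP-D3(BJ)/def2-SVP to M06-2X/def2-TZVP//B3LYP-D3(BJ)/def2-SVP, in electronic energy in the gas phase, raises the barrier, counted from the minimum at the reactant end of the path, by 1.4 kcal/mol.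

The remaining level returns a 56.0 kcal/mol barrier in electronic energy above the minimum at the reactant end of the path at ωB97M-V/def2-TZVP//B3LYP-D3(BJ)/def2-SVP in the gas phase. Its value for the two ends of the path is a reaction energy in electronic energy between the minima at the two ends of the path at ωB97M-V/def2-TZVP//B3LYP-D3(BJ)/def2-SVP in the gas phase that comes to 6.4 kcal/mol. For the barrier, going from B3LYP-D3(BJ)/def2-SVP to ωB97M-V/def2-TZVP//B3LYP-D3(BJ)/def2-SVP, in electronic energy in the gas phase, moves the barrier, counted from the minimum at the reactant end of the path, by 0.4 kcal/mol, which counts as about the same.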